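On seeing `c1(ccc(Cl)cc1)C(c1c(csc1N)C[N:2](CCC)CCC)=O.[CH3:1][Cl:4]>>c1cc(ccc1Cl)C(c1c(csc1N)C[N+:2](CCC)([CH3:1])CCC)=O.[Cl-:4]`, the forecaster thought that two neutral partners should become a separated ion pair. As drawn, the step is a displacement of halide from an alkyl halide by a tertiary amine.

What can be read off the drawing before any number? N2 carries two propyl groups and a methylene group joined to a thiophene ring. That ring also bears an amino group and a ketone with a chlorophenyl group. C1 is the methyl carbon, bonded to Cl4. N2-C1 forms and C1-Cl4 breaks.

What might such a drawing allow one to say of the barrier? The forecaster reasoned that nothing would stabilise the developing charge. It expected the alkyl groups on N2 to help carry a positive charge. The forecaster judged that the methylene spacer would insulate N2 from the ring, and that its nucleophilicity should stay close to that of an ordinary trialkylamine. The forecaster thought that weak contacts with the departing chloride might shave a little off the barrier, but that similar contacts between the two partners beforehand should offset part of this gain. The barrier was thought to lie below that of a small amine.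

What of the two lengths? The forecaster reasoned that much charge separation would be needed at the transition state. It expected C1-Cl4 to be stretched beyond its normal length. It expected N2-C1 to be longer than in the product and well developed.

How high, then, is the barrier? The origin of the geometries and energies is a neural network potential named OrbMol v2. Barriers count from the complex of both partners, as gas-phase electronic energy, unless noted. The calculation finds a barrier of 33.0 kcal/mol. The blind forecast of 23.0 kcal/mol for the barrier came out 10.0 kcal/mol too low. A single initial conformer stands behind the barrier.

What do the three reacting atoms look like at the saddle point? The optimised structure shows an angle N2-C1-Cl4 of 177° at the saddle point. GFN2-xTB yielded the Wiberg bond orders and the charges.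

Now the bond that forms. The product structure has N2-C1 of length 1.50 Å at the end of the path, and the saddle point has N2-C1 at 1.95 Å in the transition structure. The guess of 2.00 Å for N2-C1 proved 0.05 Å too long. What does a second measure say of this bond? The answer is a bond order of 0.41 for N2-C1.

Then the bond that breaks, C1-Cl4. The saddle point has a bond order of 0.51 for C1-Cl4. What remains to be known is its length. The reactant has C1-Cl4 of length 1.79 Å at the path's start, and the saddle point shows C1-Cl4 at 2.32 Å in the transition state. The forecast of 2.38 Å for C1-Cl4 proved 0.06 Å too long. The potential imitates ωB97M-V/def2-TZVPD.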